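What could the forecaster see? It had the structures, the bonds that change, the level and the medium, and no number of the calculation reached it. You start from the same view. Take a look at the step: `CCC/[C:4](C)=[S+:1]/[O-:7].C[C:8]#[CH:5]>>CCC[C@@:4]1(C)[S:1][O:7][CH:5]=[C:8]1C`. The step drawn here, read from left to right, is a 1,3-dipolar cycloaddition of a sulfine (a thiocarbonyl oxide) to an alkyne. Partner A is `CCC/[C:4](C)=[S+:1]/[O-:7]`, which bears S1, C4 and O7, and partner B is `[CH:5]#[C:8]C`, which bears C5 and C8.

Read the drawing with me. C4 bears a methyl group and a propyl group, C8 bears a methyl group, and C5 bears a hydrogen. Two bonds form, C4-C8 and O7-C5, while C4-S1 drops to a single bond and C8-C5 drops from a triple to a double bond. The product holds a five-membered ring of C4, S1, O7, C5 and C8.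

What did the forecaster make of this? The forecaster reasoned that the two alkyl groups on C4 would hold that end back as the carbon pyramidalized. It expected O7-C5 to be the shorter forming bond at the transition state, and it expected C4-C8 to be clearly longer. The forecaster reasoned that the methyl group on the triple bond would activate it only weakly, and it inferred the height of the barrier from that. The forecaster pictured both forming bonds as still long and the alkyne as only starting to bend, and it concluded that the transition state would be central.

Now turn to the calculation. The saddle point carries a single imaginary frequency of 472i cm-1. Of the stretching of the two forming bonds in the imaginary mode, C4-C8 makes up 51%.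

How long are the forming bonds at that point? The optimised structure has C4-C8 at 2.30 Å at the transition state. The forecast of 2.40 Å for C4-C8 was 0.10 Å too long, which counts as a hit. The other forming bond comes in with O7-C5 at 2.06 Å. The forecast of 2.05 Å for O7-C5 was 0.01 Å too short, which counts as a hit. For scale, the finished ring has C4-C8 at 1.53 Å at the product end of the path and O7-C5 at 1.36 Å.

Next come the bonds themselves, in terms of electrons shared: bond orders are Wiberg bond orders in the IAO basis and charges are IAO charges, at B3LYP-D3(BJ)/def2-SVP. What do you find at the saddle point? The structure carries a bond order of 0.32 for C4-C8 at the transition state and a bond order of 0.34 for O7-C5. On the partners' old bonds it carries a bond order of 1.30 for C4-S1, a bond order of 2.46 for C8-C5 and a bond order of 1.13 for S1-O7.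

How far have the new bonds come? C4-C8 has covered 33% of the way to its product bond order, and O7-C5 has covered 31% of the way to its product bond order. On average the two forming bonds stand at 32% of their change in bond order. The calculation assigns a synchronicity of 0.97 at the transition state. The blind forecast that the transition state would be central does not hold: the saddle point is early. The path has a single stage.

What about the frontier orbitals? Partner A has the HOMO of partner A at -6.3 eV at B3LYP-D3(BJ)/def2-SVP and the LUMO of partner A at -1.7 eV at B3LYP-D3(BJ)/def2-SVP. Partner B has the HOMO of partner B at -7.3 eV at B3LYP-D3(BJ)/def2-SVP and the LUMO of partner B at 1.3 eV at B3LYP-D3(BJ)/def2-SVP. The gap from the HOMO of partner B to the LUMO of partner A at B3LYP-D3(BJ)/def2-SVP, 5.6 eV, is smaller than the gap from the HOMO of partner A to the LUMO of partner B at B3LYP-D3(BJ)/def2-SVP, 7.6 eV. And does charge move between the two? Partner B has given up 0.03 e of charge at the transition state, and partner A has taken up 0.03 e of charge at the transition state.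

That leaves the energies. On these, the level is ωB97M-V/def2-TZVP//B3LYP-D3(BJ)/def2-SVP in the gas phase and the energies are given in electronic energy, unless something else is named; a barrier is counted from the complex of the two partners. What does it cost to bend the partners into shape? The electronic distortion energy of partner B at B3LYP-D3(BJ)/def2-SVP in the gas phase, 11.6 kcal/mol, is smaller than that of partner A, 16.8 kcal/mol. The 16.8 kcal/mol of electronic energy to distort partner A, the 11.6 kcal/mol of electronic energy to distort partner B and the electronic interaction energy of -10.4 kcal/mol between them add up to the barrier of 18.0 kcal/mol in electronic energy above the separated molecules at B3LYP-D3(BJ)/def2-SVP in the gas phase.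

Where does the path end? The step closes with a reaction energy in electronic energy between the minima at the two ends of the path at ωB97M-V/def2-TZVP//B3LYP-D3(BJ)/def2-SVP in the gas phase that comes to -41.2 kcal/mol.

And the barrier itself? Your last number is a 31.6 kcal/mol barrier in electronic energy above the complex of the two partners at ωB97M-V/def2-TZVP//B3LYP-D3(BJ)/def2-SVP in the gas phase. The blind forecast of 18.0 kcal/mol for the barrier in electronic energy above the complex of the two partners at ωB97M-V/def2-TZVP//B3LYP-D3(BJ)/def2-SVP in the gas phase was 13.6 kcal/mol too low.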